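How far does the barrier of this step depend on the kind of calculation, and what should I allow for on a next step of its class?

Let us begin with the groups at the reacting atoms in `CC(=O)[N-:7][N+:5](C)=[CH2:8].CO[C:2]#[CH:9]>>CO[C:2]1=[CH:9][CH2:8][N:5](C)[N:7]1C(C)=O`. The step drawn here, read from left to right, is a 1,3-dipolar cycloaddition of an azomethine imine to an alkyne.

In the first molecule, `[CH2:8]=[N+:5](C)[N-:7]C(C)=O`, N7 bears an acetyl group and a formal negative charge. Its neighbour N5 bears a methyl group and a formal positive charge, and N5 is double-bonded to C8, a methylene end. In the second molecule, `[CH:9]#[C:2]OC`, a triple bond joins C2 and C9: C2 bears a methoxy group, and C9 bears one hydrogen. Two bonds form between the molecules. C8-C9 joins the methylene end to the alkyne carbon with the hydrogen, and N7-C2 joins the nitrogen with the acetyl group to the carbon with the methoxy group. C8-N5 drops to a single bond, and C9-C2 becomes a double bond. The product, `COC1=CCN(C)N1C(C)=O`, is a five-membered ring with two adjacent nitrogens, and its formal charges are gone.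

Electronic energies in the gas phase, barriers from the separated molecules; both levels on geometries from B3LYP-D3(BJ)/def2-SVP. From B3LYP/def2-SVP to B3LYP-D3(BJ)/def2-SVP this step's barrier goes from 12.8 kcal/mol to 5.3 kcal/mol: by -7.5 kcal/mol. Among the 54 steps of its class computed alike the median move is -7.6 kcal/mol; between -9.3 kcal/mol and -6.8 kcal/mol lie eight of ten: this step lies inside that span. Take the barrier at B3LYP/def2-SVP of a next step computed alike and add the median of its class; the barrier at B3LYP-D3(BJ)/def2-SVP should lie within 1.7 kcal/mol of that: in the class itself that held for eight of ten or more of the steps. If nothing is added, this step's barrier at B3LYP/def2-SVP is 7.5 kcal/mol off the one at B3LYP-D3(BJ)/def2-SVP; the class's median added gives a sum of 5.2 kcal/mol, 0.1 kcal/mol away: within the allowance. This step belongs to the 54 steps counted.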